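The four-carbon chain of `C[C:8](=[CH2:3])[C:7](F)=[CH2:5]` runs C3, C8, C7, C5. Both ends, C3 and C5, are methylene groups. The inner carbon C8 bears a methyl group, and the inner carbon C7 bears a fluorine atom. The second molecule, `[CH2:9]=[O:1]`, has only two heavy atoms, the carbon C9 and the oxygen O1, joined by a double bond.

Which ways can the two molecules join into a ring? Each end of the chain takes one atom of the carbonyl group, and the ring drawn in either product has six members. On path 2 the new bonds C5-C9 and C3-O1 form, and the product is `C[C:8]1=[C:7](F)[CH2:5][CH2:9][O:1][CH2:3]1`, with the oxygen next to the methylene group on the methyl side. On path 1 the new bonds C3-C9 and C5-O1 form, and the product is `CC1=C(F)COCC1`, with the oxygen next to the methylene group on the fluorine side. In both products the ring has its double bond between the two inner carbons, while the two former end double bonds and the carbonyl bond are drawn single.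

What would one expect from the structures alone? The forecaster reasoned that the carbonyl carbon would seek the end of the chain that gives up electrons readily. It thought that the methyl group would support positive character on C8 without a penalty. The forecaster argued that fluorine would pull electrons through its single bond, and that this should damp the end C5 and make positive character on C7 uncomfortable. The forecaster expected that path 1 would have the advantage, and it thought the margin would be limited since fluorine's lone pairs should give back part of what is withdrawn.

For what follows, energies are given in electronic energy at ωB97M-V/def2-TZVP//B3LYP-D3(BJ)/def2-SVP in the gas phase, unless something else is named, and a barrier is counted from the separated molecules. On the question of the order, the blind forecast that path 1 would have the lower barrier does not hold: the barrier in electronic energy above the separated molecules at ωB97M-V/def2-TZVP//B3LYP-D3(BJ)/def2-SVP in the gas phase on path 2, 22.2 kcal/mol, is lower than that on path 1, 24.6 kcal/mol. The blind forecast of 1.5 kcal/mol for the gap by which path 1 would lie below the other, both barriers taken in electronic energy above the separated molecules at ωB97M-V/def2-TZVP//B3LYP-D3(BJ)/def2-SVP in the gas phase, came out 3.9 kcal/mol too large.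

How do the saddle points look? The optimised structure for the first fork shows C5-C9 at 1.98 Å and C3-O1 at 2.12 Å at the transition state of path 2. The other fork has C3-C9 at 1.96 Å and C5-O1 at 2.12 Å at the transition state of path 1. As to where they lie between the two sides, the transition state is central in both paths.

How far has each new bond come? Here the charges are IAO charges and the bond orders are of Wiberg's kind, in the IAO basis, at B3LYP-D3(BJ)/def2-SVP. By these bond orders, at the transition state of path 2, C5-C9 is further along than C3-O1. Likewise, at the transition state of path 1, C5-O1 is less advanced than C3-C9.

Where does the charge sit on the ends of the chain? The calculation finds a charge of -0.32 e on C5 at the transition state of path 2 and a charge of -0.15 e on C3. With the partners exchanged there is a charge of -0.28 e on C3 at the transition state of path 1 and a charge of -0.19 e on C5. On the carbonyl side, the two paths are about the same in the charge on C9 and the charge on O1, all at the transition state.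

What of the two products? For them, the reaction energy in electronic energy between the separate, relaxed molecules of the two sides at ωB97M-V/def2-TZVP//B3LYP-D3(BJ)/def2-SVP in the gas phase on path 2, -32.2 kcal/mol, is lower than that on path 1, -31.0 kcal/mol.

Does the geometry's own method place the barriers in the same way? There, the barrier in electronic energy above the separated molecules at B3LYP-D3(BJ)/def2-SVP in the gas phase on path 1, 18.9 kcal/mol, is higher than that on path 2, 16.6 kcal/mol.

Now the verdict on the fork: path 2 is favoured over path 1, of the paths computed, and the barrier in electronic energy above the separated molecules at ωB97M-V/def2-TZVP//B3LYP-D3(BJ)/def2-SVP in the gas phase of path 2 lies 2.4 kcal/mol below that of path 1.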